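At the reactant end of the path, before any bond has started to change, there are two partners. One is `CC(=O)OC[C:10](=[C:7]=[O:9])[C:8](C)=[O:4]`. Its C10 carries three things: a methylene group that bears an acetate ester, a double bond to the ketene carbon C7, and a single bond to C8. C7 holds O9 by a double bond, and C8 is a ketone carbon with a methyl group and a double bond to O4. The other partner is `C[C:5]#[C:6]C`, where a triple bond joins C5 to C6 and each of these two carbons bears a methyl group.

Drawn as one step, the reaction is `CC(=O)OC[C:10](=[C:7]=[O:9])[C:8](C)=[O:4].C[C:5]#[C:6]C>>CC(=O)OC[c:10]1[c:7](=[O:9])[c:6](C)[c:5](C)[o:4][c:8]1C`. As drawn, from left to right, this step is a [4+2] cycloaddition of an alpha-oxoketene with an alkyne to a 4H-pyran-4-one. The product, `CC(=O)OC[c:10]1[c:7](=[O:9])[c:6](C)[c:5](C)[o:4][c:8]1C`, has a six-membered ring. Going round it from O4, the atoms are C5, C6, C7, C10 and C8, and O9 sits on C7 as a ketone oxygen. Two bonds form: O4-C5 and C7-C6. C8-C10 rises to a double bond, while O4-C8 and C10-C7 each drop to a single bond. C5-C6, a triple bond in the alkyne, is a double bond in the ring.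

Those are the changes that the drawing demands, and what it leaves open is the path between its two sides. The level is B3LYP-D3(BJ)/def2-SVP in the gas phase and the energies are given in electronic energy, unless something else is named; a barrier is counted from the complex of the two partners. Bond orders are Wiberg bond orders in the IAO basis.

Where along the path does the transition state lie? The transition state lies at 32% of the stretch of the path in which the bonds change. Judged by how far the bond changes have come, the transition state is early. The pairs of atoms to watch at that point are O4 with C5 and C7 with C6. 32% into the stretch of the path in which the bonds change, the electronic energy at B3LYP-D3(BJ)/def2-SVP in the gas phase stands at 23.0 kcal/mol above the complex of the two partners; O4-C5 is 2.40 Å long (bond order 0.10), C7-C6 is 1.90 Å long (0.45).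

How high does that saddle point stand? It carries a barrier in electronic energy above the complex of the two partners at B3LYP-D3(BJ)/def2-SVP in the gas phase that comes to 23.0 kcal/mol. Beside it stands a barrier in electronic energy above the complex of the two partners at ωB97M-V/def2-TZVP//B3LYP-D3(BJ)/def2-SVP in the gas phase that comes to 28.2 kcal/mol.

Do O4-C5 and C7-C6 change together, or one after the other? Along the path O4-C5 lags behind C7-C6. C7-C6 is half changed at 37% of the stretch of the path in which the bonds change. O4-C5 is half changed at 65% of that stretch. The path has a single stage.

The next point to read concerns the same two bonds, O4-C5 and C7-C6. 75% into the stretch of the path in which the bonds change, the electronic energy at B3LYP-D3(BJ)/def2-SVP in the gas phase stands at 2.9 kcal/mol above the complex of the two partners; O4-C5 is 1.81 Å long (bond order 0.68), C7-C6 is 1.53 Å long (0.91). At 75% of that stretch the path is not yet at its end: the energy there lies 53.9 kcal/mol above the minimum at the product end of the path. The calculation gives a -51.0 kcal/mol reaction energy in electronic energy between the minima at the two ends of the path at B3LYP-D3(BJ)/def2-SVP in the gas phase.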